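`FC(F)(F)[CH:1]=[CH2:6].C1CCC([C:9](=[O:4])[O:8][OH:2])C1`

The structures as drawn put a trifluoromethyl group on C1 of the alkene and leave C6 as its methylene end. In the oxidant, O2 carries H2 and is joined to O8, and O8 is joined to the carbonyl carbon C9, which bears O4. The acid part also carries a five-membered carbon ring. The whole step is drawn as `FC(F)(F)[CH:1]=[CH2:6].C1CCC([C:9](=[O:4])[O:8][OH:2])C1>>FC(F)(F)[C@H:1]1[CH2:6][O:2]1.C1CCC([C:9]([OH:4])=[O:8])C1`. As drawn, from left to right, this step is an epoxidation of an alkene by a peracid (the Prilezhaev reaction). C6-O2, C1-O2 and H2-O4 form, while O2-H2 and O2-O8 break. C6-C1 drops to a single bond, O8-C9 rises to a double bond and C9-O4 drops to a single bond.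

From the structures one would expect the alkene to be the nucleophile and the peroxy oxygen O2 the electrophile. The forecaster reasoned that the trifluoromethyl group on C1 would pull density away from C1 and C6, and that no donor on C1 would compensate. It reasoned that such a poor nucleophile should face a barrier raised above that of a simple terminal alkene. The forecaster judged the peracid to be an ordinary oxidant with no special activation. The forecaster reasoned that a carbon-carbon pi bond and a weak oxygen-oxygen bond would give way to two strong carbon-oxygen sigma bonds, and that this exchange should be strongly exothermic. The forecaster expected the trifluoromethyl group to change that driving force only slightly.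

For what follows, unless something else is named, an energy here is an electronic energy at ωB97M-V/def2-TZVP on geometries from B3LYP-D3(BJ)/def2-SVP in the gas phase, and a barrier is counted from the separated molecules. For the climb to the saddle point, the calculation gives a barrier in electronic energy above the separated molecules at ωB97M-V/def2-TZVP//B3LYP-D3(BJ)/def2-SVP in the gas phase that comes to 31.2 kcal/mol. On that height, the blind forecast of 21.0 kcal/mol for the barrier in electronic energy above the separated molecules at ωB97M-V/def2-TZVP//B3LYP-D3(BJ)/def2-SVP in the gas phase was 10.2 kcal/mol too low.

The complex of the two partners offers a second starting point for this saddle point, with a barrier in electronic energy above the complex of the two partners at ωB97M-V/def2-TZVP//B3LYP-D3(BJ)/def2-SVP in the gas phase that comes to 35.7 kcal/mol. The gap between the two zeros can also be taken at the level of the geometries. Counted from the complex of the two partners the barrier in electronic energy at B3LYP-D3(BJ)/def2-SVP in the gas phase is 8.0 kcal/mol higher than counted from the separated molecules. The depth of the complex is no sharp number here: in a double-zeta basis close partners borrow each other's basis functions, and that lowers both the complex and the transition state by a few kcal/mol against the separated molecules.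

Next the method changes while the geometries stay as they are. The barrier in electronic energy above the separated molecules in the gas phase, always with the saddle point and the minima on both sides as optimised at B3LYP-D3(BJ)/def2-SVP, comes to 18.6 kcal/mol at B3LYP-D3(BJ)/def2-SVP, 20.7 kcal/mol at B3LYP/6-31G(d), 35.0 kcal/mol at M06-2X/def2-TZVP, 23.8 kcal/mol at PBE0-D3(BJ)/def2-TZVP and 31.2 kcal/mol at ωB97M-V/def2-TZVP. Taken as shifts, set against B3LYP-D3(BJ)/def2-SVP, B3LYP/6-31G(d)//B3LYP-D3(BJ)/def2-SVP raises the barrier, counted from the separated molecules, by 2.1 kcal/mol, both in electronic energy in the gas phase. In the same comparison, set against B3LYP-D3(BJ)/def2-SVP, PBE0-D3(BJ)/def2-TZVP//B3LYP-D3(BJ)/def2-SVP raises the barrier, counted from the separated molecules, by 5.2 kcal/mol, both in electronic energy in the gas phase. For the third of these methods, set against B3LYP-D3(BJ)/def2-SVP, M06-2X/def2-TZVP//B3LYP-D3(BJ)/def2-SVP raises the barrier, counted from the separated molecules, by 16.4 kcal/mol, both in electronic energy in the gas phase.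

A surrounding continuum comes last. Going from the gas phase to a conductor-like polarizable continuum model of acetonitrile at B3LYP-D3(BJ)/def2-SVP, in electronic energy, lowers the barrier, counted from the separated molecules, by 1.4 kcal/mol, and going from the gas phase to the SMD (solvation model based on density) continuum model of acetonitrile at B3LYP-D3(BJ)/def2-SVP, in electronic energy, moves the barrier, counted from the separated molecules, by 0.9 kcal/mol, which counts as about the same. For the second solvent, going from the gas phase to a conductor-like polarizable continuum model of toluene at B3LYP-D3(BJ)/def2-SVP, in electronic energy, moves the barrier, counted from the separated molecules, by 0.6 kcal/mol, which counts as about the same, and going from the gas phase to the SMD (solvation model based on density) continuum model of toluene at B3LYP-D3(BJ)/def2-SVP, in electronic energy, moves the barrier, counted from the separated molecules, by 0.1 kcal/mol, which counts as about the same.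

What remains is where the step leads. The path ends with a reaction energy of -50.9 kcal/mol in electronic energy between the minima at the two ends of the path at ωB97M-V/def2-TZVP//B3LYP-D3(BJ)/def2-SVP in the gas phase. The calculation also has a reaction energy of -50.9 kcal/mol in electronic energy between the minima at the two ends of the path at B3LYP-D3(BJ)/def2-SVP in the gas phase. Beside these stands a reaction energy of -47.5 kcal/mol in electronic energy between the separate, relaxed molecules of the two sides at ωB97M-V/def2-TZVP//B3LYP-D3(BJ)/def2-SVP in the gas phase. The blind forecast of -56.0 kcal/mol for the reaction energy in electronic energy between the separate, relaxed molecules of the two sides at ωB97M-V/def2-TZVP//B3LYP-D3(BJ)/def2-SVP in the gas phase was 8.5 kcal/mol too low.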